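Start with what the drawing holds: `COC(OC)[C:6]#[C:2][CH2:5][O:1][S:9]C(C)C>>COC(OC)[C:6](=[C:2]=[CH2:5])[S@@:9](C(C)C)=[O:1]`. On the left, C6 and C2 share the triple bond, and C6 carries the dimethoxymethyl group. C5 is a methylene bonded to C2 and to O1, O1 links on to S9, and S9 carries the isopropyl group. On the right, S9 sits on C6 and holds O1 as a sulfinyl oxygen, while C5 has become the methylene end of an allene.

As drawn, from left to right, this step is a [2,3]-sigmatropic rearrangement of a propargylic sulfenate to an allenyl sulfoxide.

What has to change? C6-S9 forms and C5-O1 breaks, while C2-C5 and O1-S9 each rise to a double bond and C2-C6 drops from a triple to a double bond. At the transition state the reacting atoms form a ring of five atoms.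

What would one expect from the structures alone? The forecaster reasoned that sulfur should reach the alkyne carbon comfortably. The forecaster argued that a weak sulfur-oxygen bond would pass readily into a much stronger sulfinyl bond. It thought the bent geometry demanded at C2 should add a little to the barrier. The dimethoxymethyl group on C6 was thought to help the sulfur add there. The forecaster reasoned that the sulfinyl bond and the new carbon-sulfur bond should outweigh the lost carbon-oxygen bond and the cost of turning an alkyne into an allene. The forecaster concluded that the step should run clearly downhill.

A height means nothing until its terms are fixed. The setting, unless another is named: electronic energy, ωB97M-V/def2-TZVP//B3LYP-D3(BJ)/def2-SVP, the gas phase, with a barrier measured from the reactant at its lowest located minimum. On those terms the calculation arrives at a barrier that comes to 17.4 kcal/mol above the reactant at its lowest located minimum, in electronic energy at ωB97M-V/def2-TZVP//B3LYP-D3(BJ)/def2-SVP in the gas phase. Concerning that climb, the blind forecast of 19.0 kcal/mol for the barrier in electronic energy above the reactant at its lowest located minimum at ωB97M-V/def2-TZVP//B3LYP-D3(BJ)/def2-SVP in the gas phase turned out 1.6 kcal/mol too high, which counts as a hit.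

Is that the number to keep? Zero-point energy is the next term to ask about, and it brings a barrier that comes to 16.3 kcal/mol above the reactant at its lowest located minimum, in electronic energy with zero-point energy at ωB97M-V/def2-TZVP//B3LYP-D3(BJ)/def2-SVP in the gas phase. Thermal terms come next, giving a barrier that comes to 15.7 kcal/mol above the reactant at its lowest located minimum, in enthalpy at ωB97M-V/def2-TZVP//B3LYP-D3(BJ)/def2-SVP in the gas phase. What of free energy? Here the saddle point stands at a barrier that comes to 18.2 kcal/mol above the reactant at its lowest located minimum, in free energy (harmonic, 1 atm) at ωB97M-V/def2-TZVP//B3LYP-D3(BJ)/def2-SVP in the gas phase. Does the handling of soft vibrations matter? A separate treatment of them brings a barrier that comes to 17.3 kcal/mol above the reactant at its lowest located minimum, in free energy (low modes after Grimme, 1 atm) at ωB97M-V/def2-TZVP//B3LYP-D3(BJ)/def2-SVP in the gas phase.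

One choice remains open. The standard state of a free energy is the reference to which it is counted, a fixed pressure for a gas and a fixed concentration for a dissolved species. Counted by concentration, the harmonic route gives a barrier that comes to 18.2 kcal/mol above the reactant at its lowest located minimum, in free energy (harmonic, 1 M) at ωB97M-V/def2-TZVP//B3LYP-D3(BJ)/def2-SVP in the gas phase. The other treatment of the soft vibrations gives a barrier that comes to 17.3 kcal/mol above the reactant at its lowest located minimum, in free energy (low modes after Grimme, 1 M) at ωB97M-V/def2-TZVP//B3LYP-D3(BJ)/def2-SVP in the gas phase.

Where does the step lead? The path ends at a reaction energy that comes to -4.2 kcal/mol between the minima at the two ends of the path, in electronic energy at ωB97M-V/def2-TZVP//B3LYP-D3(BJ)/def2-SVP in the gas phase. The separate minima give a reaction energy that comes to -4.3 kcal/mol between the reactant and the product, each at its lowest located minimum, in electronic energy at ωB97M-V/def2-TZVP//B3LYP-D3(BJ)/def2-SVP in the gas phase. The geometry level gives a reaction energy that comes to 3.2 kcal/mol between the minima at the two ends of the path, in electronic energy at B3LYP-D3(BJ)/def2-SVP in the gas phase. The blind forecast of -17.0 kcal/mol for the reaction energy in electronic energy between the reactant and the product, each at its lowest located minimum at ωB97M-V/def2-TZVP//B3LYP-D3(BJ)/def2-SVP in the gas phase turned out 12.7 kcal/mol too low.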